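In `N[N@@H+:1]([O-:7])[CH3:9]>>N[NH:1][O:7][CH3:9]`, the bond to be made is C9-O7 and the bond to be broken is C9-N1. In this step, as in every member of its class, a carbon-oxygen bond forms and a carbon-nitrogen bond breaks; the members are steps that start from one molecule, all from a public data set and recomputed here. Membership goes by the changing bonds and by which of them share an atom, not by what else the molecule bears; the largest member has 10 non-hydrogen atoms. The reactant is a small acyclic molecule of four non-hydrogen atoms, and the other three are all attached to N1. That nitrogen carries the amino nitrogen, the oxygen O7, the methyl carbon C9 and one hydrogen, four substituents in all, and it is drawn with a formal positive charge and a specified configuration. O7 is a terminal oxygen, bonded to N1 alone, and it bears the formal negative charge; the two charges stand on neighbouring atoms and the molecule is neutral overall. C9 bears three hydrogens, and its one bond to a non-hydrogen atom runs to N1. O7 and C9 are therefore neighbours of the same nitrogen, and the two changing bonds share the atom C9. In the product, C9-O7 is the new bond: O7 now bears the methyl carbon, N1 is formally uncharged, and the non-hydrogen atoms form an open chain running from C9 through O7 and N1 to the amino nitrogen. Both barriers are electronic energies in the gas phase, counted from the minimum at the reactant end of the path, on geometries from B3LYP-D3(BJ)/def2-SVP. The barrier of this step: 67.0 kcal/mol at M06-2X/def2-TZVP; 64.7 kcal/mol at ωB97M-V/def2-TZVP; the move, -2.3 kcal/mol. The 145 steps of its class computed alike show -2.1 kcal/mol in the median for that change, eight of ten between -3.2 kcal/mol and +0.1 kcal/mol: this step lies inside that span. The class moves by -2.1 kcal/mol in the median, by less than its allowance; on a single step the median may help or not; what carries over to a next step computed alike is the barrier at M06-2X/def2-TZVP plus the class's median, with an allowance of 2.2 kcal/mol, as an estimate of the barrier at ωB97M-V/def2-TZVP: the sum lay that near in eight of ten or more of the steps counted. Taken as it is, this step's barrier at M06-2X/def2-TZVP misses the one at ωB97M-V/def2-TZVP by 2.3 kcal/mol; adding the median gives 64.9 kcal/mol and leaves 0.2 kcal/mol: within the allowance. The 145 steps counted include this step.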